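`F[C:5]([CH:7]=[CH2:2])=[CH2:8].C1CC1[CH:1]=[O:3]`

Two bonds have to be made: C2-C1 forms and C8-O3 forms. No bond is marked as breaking outright. The partners are the fluorinated diene `F[C:5]([CH:7]=[CH2:2])=[CH2:8]` and the aldehyde `C1CC1[CH:1]=[O:3]`, which bears a cyclopropyl group on C1. In the diene, C2 and C8 are the two methylene ends, C7 and C5 are the inner carbons, and the fluorine sits on C5. As the ends are taken up, C2-C7 drops to a single bond, C5-C8 drops to a single bond, and C7-C5 rises to a double bond. On the aldehyde side, C1-O3 drops to a single bond. The product `F[C:5]1=[CH:7][CH2:2][C@H:1](C2CC2)[O:3][CH2:8]1` is a ring of five carbons and one oxygen, with the fluorine on the remaining double bond and the cyclopropyl group on the new stereocentre C1. At the saddle point the reacting atoms form a ring of six atoms, and the shape is endo.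

The saddle point and the minima on both sides were optimised at B3LYP-D3(BJ)/def2-SVP in the gas phase; every other level is a single point on those geometries. How high is the barrier of this step, and how does the number depend on the level that is named with it? On the convention, barriers are counted from the separated molecules; unless something else is named they are given in electronic energy, in the gas phase, at B3LYP-D3(BJ)/def2-SVP.

The shifts come before the barriers themselves, each counted from the geometry's own level. With the same functional name in its other form, in electronic energy in the gas phase, the change from B3LYP-D3(BJ)/def2-SVP to B3LYP/6-31G(d)//B3LYP-D3(BJ)/def2-SVP raises the barrier, counted from the separated molecules, by 6.5 kcal/mol (this shift includes the effect of dropping the dispersion correction). For the second of the other levels, in electronic energy in the gas phase, the change from B3LYP-D3(BJ)/def2-SVP to PBE0-D3(BJ)/def2-TZVP//B3LYP-D3(BJ)/def2-SVP moves the barrier, counted from the separated molecules, by 0.5 kcal/mol, which counts as about the same. For the third, in electronic energy in the gas phase, the change from B3LYP-D3(BJ)/def2-SVP to ωB97X-D/def2-SVP//B3LYP-D3(BJ)/def2-SVP raises the barrier, counted from the separated molecules, by 2.8 kcal/mol.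

The barriers themselves stand in the same order of levels. The starting value is a barrier of 27.6 kcal/mol in electronic energy above the separated molecules at B3LYP-D3(BJ)/def2-SVP in the gas phase. The single points then give a barrier of 34.2 kcal/mol in electronic energy above the separated molecules at B3LYP/6-31G(d)//B3LYP-D3(BJ)/def2-SVP in the gas phase. Next stands a barrier of 27.1 kcal/mol in electronic energy above the separated molecules at PBE0-D3(BJ)/def2-TZVP//B3LYP-D3(BJ)/def2-SVP in the gas phase. The series of barriers closes with a barrier of 30.4 kcal/mol in electronic energy above the separated molecules at ωB97X-D/def2-SVP//B3LYP-D3(BJ)/def2-SVP in the gas phase.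

What does each level give for the energy of the whole step, from the two separate partners to the ring product? The geometry's own level yields a -21.5 kcal/mol reaction energy in electronic energy between the separate, relaxed molecules of the two sides at B3LYP-D3(BJ)/def2-SVP in the gas phase. The computed value at the next level is a -15.6 kcal/mol reaction energy in electronic energy between the separate, relaxed molecules of the two sides at B3LYP/6-31G(d)//B3LYP-D3(BJ)/def2-SVP in the gas phase. Then comes a -25.9 kcal/mol reaction energy in electronic energy between the separate, relaxed molecules of the two sides at PBE0-D3(BJ)/def2-TZVP//B3LYP-D3(BJ)/def2-SVP in the gas phase. The remaining single points give a -27.6 kcal/mol reaction energy in electronic energy between the separate, relaxed molecules of the two sides at ωB97X-D/def2-SVP//B3LYP-D3(BJ)/def2-SVP in the gas phase.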